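`C[B:2](C)[C@H:7]1[CH:9]=[CH:1][C:4](c2ccccc2F)=[CH:3]1`

Notes to self, reading the drawing first. The dimethylboryl group, with boron as B2, sits on C7, a saturated carbon of a five-membered ring. C7 has C9 and C3 as its ring neighbours. C9 carries a double bond to C1, C3 carries a double bond to C4, and C4, which sits between C1 and C3, bears the ortho-fluorophenyl group.

The step as drawn: `C[B:2](C)[C@H:7]1[CH:9]=[CH:1][C:4](c2ccccc2F)=[CH:3]1>>C[B:2](C)[C@@H:9]1[CH:7]=[CH:3][C:4](c2ccccc2F)=[CH:1]1`

Left to right, B2-C7 breaks and B2-C9 forms. C7-C3 and C1-C4 each rise to a double bond, while C9-C1 and C4-C3 each drop to a single bond.

The step drawn here, read from left to right, is a [1,5]-sigmatropic shift of a boryl group around a cyclopentadiene ring.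

The two sides of this step are mirror images of one molecule, which a drawing without stereo marks does not show: the step is degenerate.

From the structures alone, one would expect boron to be a very good migrating group here. The forecaster reasoned that the empty p orbital on boron could interact with the ring pi system during the crossing. The forecaster pictured boron bridging C7 and C9 over the ring. It guessed a single figure for the climb from that picture. The forecaster argued that the conjugation of the aryl group with the ring diene should be the same on both sides. It concluded that the two ends should lie level in energy.

Convention before any energy: barriers are counted from the reactant at its lowest located minimum; unless something else is named they are given in electronic energy, in the gas phase, at ωB97M-V/def2-TZVP//B3LYP-D3(BJ)/def2-SVP.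

For the saddle point, the calculation arrives at a barrier in electronic energy above the reactant at its lowest located minimum at ωB97M-V/def2-TZVP//B3LYP-D3(BJ)/def2-SVP in the gas phase that comes to 3.8 kcal/mol. On the height of the climb, the blind forecast of 12.0 kcal/mol for the barrier in electronic energy above the reactant at its lowest located minimum at ωB97M-V/def2-TZVP//B3LYP-D3(BJ)/def2-SVP in the gas phase lies 8.2 kcal/mol over the calculated value.

Now the ladder of energy kinds, from the bare electronic barrier upward. The first rung is a barrier in electronic energy with zero-point energy above the reactant at its lowest located minimum at ωB97M-V/def2-TZVP//B3LYP-D3(BJ)/def2-SVP in the gas phase that comes to 3.6 kcal/mol. Read as a shift, going from electronic energy to electronic energy with zero-point energy at B3LYP-D3(BJ)/def2-SVP in the gas phase moves the barrier, counted from the reactant at its lowest located minimum, by 0.2 kcal/mol, which counts as about the same. The second rung is a barrier in enthalpy above the reactant at its lowest located minimum at ωB97M-V/def2-TZVP//B3LYP-D3(BJ)/def2-SVP in the gas phase that comes to 3.1 kcal/mol, and in the same reading, going from electronic energy to enthalpy at B3LYP-D3(BJ)/def2-SVP in the gas phase moves the barrier, counted from the reactant at its lowest located minimum, by 0.7 kcal/mol, which counts as about the same. Free energy enters with a barrier in free energy (harmonic, 1 atm) above the reactant at its lowest located minimum at ωB97M-V/def2-TZVP//B3LYP-D3(BJ)/def2-SVP in the gas phase that comes to 4.8 kcal/mol. Treating the low modes separately gives a barrier in free energy (low modes after Grimme, 1 atm) above the reactant at its lowest located minimum at ωB97M-V/def2-TZVP//B3LYP-D3(BJ)/def2-SVP in the gas phase that comes to 4.3 kcal/mol. As a shift, going from electronic energy to free energy (low modes after Grimme, 1 atm) at B3LYP-D3(BJ)/def2-SVP in the gas phase moves the barrier, counted from the reactant at its lowest located minimum, by 0.5 kcal/mol, which counts as about the same.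

The standard state of a free energy for a dissolved species is the fixed reference concentration to which that free energy is referred. Changing to that reference gives a barrier in free energy (harmonic, 1 M) above the reactant at its lowest located minimum at ωB97M-V/def2-TZVP//B3LYP-D3(BJ)/def2-SVP in the gas phase that comes to 4.8 kcal/mol. With the low modes handled as on the rung before, the figure is a barrier in free energy (low modes after Grimme, 1 M) above the reactant at its lowest located minimum at ωB97M-V/def2-TZVP//B3LYP-D3(BJ)/def2-SVP in the gas phase that comes to 4.3 kcal/mol.

Next, the same structures under other methods. Keeping the structures of the saddle point and of the minima on both sides as B3LYP-D3(BJ)/def2-SVP gave them, the barrier in electronic energy above the reactant at its lowest located minimum in the gas phase is 4.6 kcal/mol at B3LYP-D3(BJ)/def2-SVP, 3.0 kcal/mol at M06-2X/6-311+G(d,p), 2.0 kcal/mol at PBE0-D3(BJ)/def2-SVP and 3.8 kcal/mol at ωB97M-V/def2-TZVP. Set against the geometry's own level, going from B3LYP-D3(BJ)/def2-SVP to M06-2X/6-311+G(d,p)//B3LYP-D3(BJ)/def2-SVP, in electronic energy in the gas phase, lowers the barrier, counted from the reactant at its lowest located minimum, by 1.6 kcal/mol. The second comparison reads alike: going from B3LYP-D3(BJ)/def2-SVP to PBE0-D3(BJ)/def2-SVP//B3LYP-D3(BJ)/def2-SVP, in electronic energy in the gas phase, lowers the barrier, counted from the reactant at its lowest located minimum, by 2.6 kcal/mol.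

Continuum solvent comes last. For the first polar pair, going from the gas phase to a conductor-like polarizable continuum model of acetonitrile at B3LYP-D3(BJ)/def2-SVP, in electronic energy, moves the barrier, counted from the reactant at its lowest located minimum, by 0.1 kcal/mol, which counts as about the same, and going from the gas phase to the SMD (solvation model based on density) continuum model of acetonitrile at B3LYP-D3(BJ)/def2-SVP, in electronic energy, moves the barrier, counted from the reactant at its lowest located minimum, by 0.0 kcal/mol, which counts as about the same. For the remaining pair, going from the gas phase to a conductor-like polarizable continuum model of toluene at B3LYP-D3(BJ)/def2-SVP, in electronic energy, moves the barrier, counted from the reactant at its lowest located minimum, by 0.0 kcal/mol, which counts as about the same, and going from the gas phase to the SMD (solvation model based on density) continuum model of toluene at B3LYP-D3(BJ)/def2-SVP, in electronic energy, moves the barrier, counted from the reactant at its lowest located minimum, by 0.0 kcal/mol, which counts as about the same.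

Last question: where does the step lead? The path closes with a reaction energy in electronic energy between the minima at the two ends of the path at ωB97M-V/def2-TZVP//B3LYP-D3(BJ)/def2-SVP in the gas phase that comes to 0.0 kcal/mol. The geometry's own level has a reaction energy in electronic energy between the minima at the two ends of the path at B3LYP-D3(BJ)/def2-SVP in the gas phase that comes to 0.2 kcal/mol. The two sides taken apart have a reaction energy in electronic energy between the separate, relaxed molecules of the two sides at ωB97M-V/def2-TZVP//B3LYP-D3(BJ)/def2-SVP in the gas phase that comes to 0.0 kcal/mol. The blind forecast of 0.0 kcal/mol for the reaction energy in electronic energy between the separate, relaxed molecules of the two sides at ωB97M-V/def2-TZVP//B3LYP-D3(BJ)/def2-SVP in the gas phase is exactly the calculated value and counts as a hit.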